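`CCC(=O)c1cccc[c:4]1[O:3]/[C:8](C)=[N:9]/C>>CCC(=O)c1cccc[c:4]1[N:9](C)[C:8](C)=[O:3]`

`CC(=O)Oc1cccc[c:4]1[O:3]/[C:8](C)=[N:9]/C>>CC(=O)Oc1cccc[c:4]1[N:9](C)[C:8](C)=[O:3]`

The two reactions shown share their class: either one, taken from left to right as drawn, is a Chapman rearrangement.

One group separates the two reactions: the propanoyl member bears a propanoyl group on its benzene ring, and the acetoxy member bears an acetoxy group at that ring position. The left-hand side of the propanoyl member is the aryl imidate `CCC(=O)c1cccc[c:4]1[O:3]/[C:8](C)=[N:9]/C`, and that of the acetoxy member is the aryl imidate `C/[N:9]=[C:8](\C)[O:3][c:4]1ccccc1OC(C)=O`. In each, ring carbon C4 carries O3, O3 is joined to C8, and C8 is double-bonded to N9, which bears a methyl group. The right-hand side of the propanoyl member is the tertiary amide `CCC(=O)c1cccc[c:4]1[N:9](C)[C:8](C)=[O:3]`, and that of the acetoxy member is the tertiary amide `CC(=O)Oc1cccc[c:4]1[N:9](C)[C:8](C)=[O:3]`. In each, C4 carries N9, and N9 is joined to C8, which holds O3 as a carbonyl oxygen. In both reactions, the right-hand side has the new bond C4-N9, and C4-O3 is lost. O3-C8 rises to a double bond, and C8-N9 drops to a single bond. The propanoyl group is attached through its carbonyl carbon, and the acetoxy group through its ester oxygen. Each stands on the unlabelled ring carbon directly next to C4, on the left-hand and the right-hand side alike. The varied group thus sits next to an atom whose bonds change, and on none of those atoms itself.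

Both reaction energies are defined alike: the difference between the reactant and the product, each at its lowest located minimum, with the left-hand side subtracted; lower means more negative or less positive, and a lower member is named only where the two differ by more than 1.0 kcal/mol; neither the kind of energy nor the medium changes: each number is an electronic reaction energy in the gas phase; at neither level is a structure relaxed again: reactants and products stand as optimised at B3LYP-D3(BJ)/def2-SVP.

At B3LYP-D3(BJ)/def2-SVP the propanoyl member shows a reaction energy of -19.5 kcal/mol, the acetoxy member one of -23.6 kcal/mol: a difference of 4.1 kcal/mol, and the acetoxy member lies lower.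

The propanoyl member has a reaction energy of -18.9 kcal/mol at ωB97M-V/def2-TZVP, the acetoxy member one of -21.6 kcal/mol: the acetoxy member is lower in reaction energy by 2.7 kcal/mol.

On paper, the acetoxy member's reaction forwards and the propanoyl member's backwards add up to an exchange, whose energy is the acetoxy member's reaction energy less the propanoyl member's.

From B3LYP-D3(BJ)/def2-SVP to ωB97M-V/def2-TZVP, +0.6 kcal/mol is the shift of the propanoyl member's reaction energy and +2.0 kcal/mol that of the acetoxy member's; that takes the difference from -4.1 kcal/mol to -2.7 kcal/mol: a change of 1.4 kcal/mol.

The count for this class covers 178 pairs built from 132 reactions: the median shift of a reaction energy is 1.3 kcal/mol in size, the median change of a difference 0.5 kcal/mol; eight in ten differences change by 0.9 kcal/mol or less; 67 pairs can be ranked at B3LYP-D3(BJ)/def2-SVP, and at ωB97M-V/def2-TZVP the ranking is unchanged in 48, reversed in none and lost, as too close, in 19; this pair was itself counted.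

Given a further pair from this class, the difference at ωB97M-V/def2-TZVP can be put equal to the one at B3LYP-D3(BJ)/def2-SVP, a rule that is off by 0.9 kcal/mol or less eight times out of ten; of the 67 ranked pairs the ranking survives in 48; single reaction energies are shifted at least twice as much, 1.3 kcal/mol against 0.5 kcal/mol in the median; the 0.9 kcal/mol reflects how the differences scatter, not how accurate either level is.

For this pair the rule is off by 1.4 kcal/mol, a miss outside the 0.9 kcal/mol that covers eight pairs in ten; at B3LYP-D3(BJ)/def2-SVP as at ωB97M-V/def2-TZVP, the lower reaction energy belongs to the acetoxy member.

How often such an estimate holds was counted on some computed cases of the class; for further cases it may hold less often.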